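Take the bonds that have to be made and broken in `C[C:1](N)(N)[C@H:8](C)[OH:6]>>C[CH:1](N)N.C[CH:8]=[O:6]`: you are looking at C1-H6, O6-H6, C1-C8 and C8-O6. This step is classed by the bonds that change in it: a carbon-hydrogen bond forms, a carbon-carbon bond breaks, a hydrogen-oxygen bond breaks and a carbon-oxygen single bond becomes a double bond; the other members are steps that start from one molecule, taken from two public data sets and computed anew, that share this pattern. For the class it counts which bonds change and which of them share an atom, nothing else in the molecule; no member has more than 10 non-hydrogen atoms.

What are you starting from? One neutral molecule, with no formal charge on any atom as drawn. Its two central carbons are C1 and C8, joined by C1-C8. C1 carries a methyl group and two amino groups, and it bears no hydrogen as drawn. C8 is a stereocentre: it carries a methyl group, one hydrogen and the hydroxyl oxygen O6. H6 is the hydroxyl hydrogen on O6. Count along the chain and you find H6 three bonds away from C1.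

What becomes of H6? O6-H6 breaks and C1-H6 forms. In the same step C1-C8 breaks and C8-O6 rises to a double bond. Which atoms make up the ring at the saddle point? The reacting atoms C1, C8, O6 and H6 form a ring of four atoms there.

What do you have at the end? Two molecules. One is a diamine, where C1 now bears the former H6 in place of C8. The other is acetaldehyde, where C8 now bears a doubly bonded O6, and O6 bears no hydrogen.

Measured from the minimum at the reactant end of the path, the two barriers share one level, B3LYP-D3(BJ)/def2-SVP, which also gave geometries and harmonic frequencies; the gas counts as ideal, 1 atm, 298.15 K; in this class one molecule passes through the saddle point. A free energy of activation holds more than the electronic barrier: the changes in zero-point energy and thermal enthalpy, and the entropy change times minus the temperature. This step's barrier is 91.7 kcal/mol in electronic energy and 84.1 kcal/mol in free energy: a correction of -7.6 kcal/mol. -1.9 kcal/mol is the entropy term by itself: translation and nearly all rotation of the single molecule carry through to the saddle point unchanged. -5.2 kcal/mol is the median correction over 191 of the class's steps, and -6.4 kcal/mol to -3.9 kcal/mol holds four in five of them; the step told here lies under that range. With 5.2 kcal/mol taken off, the electronic barrier met the barrier in free energy within 1.3 kcal/mol in at least four of five counted steps; the same serves for a further step of the class. Tried on this step: 91.7 kcal/mol with 5.2 kcal/mol taken off comes to 86.5 kcal/mol; the calculation gives 84.1 kcal/mol: 2.4 kcal/mol off, outside the margin.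

How often such an estimate holds was counted on some computed cases of the class; for further cases it may hold less often.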